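How high is the barrier of this step, and which of the quoted numbers deserves that name?

Start with the drawing: `C[C:7](=[O:3])[CH:4]=[C:9]=[O:6].C[C:2](c1ccc([N+](=O)[O-])cc1)=[O:5]>>C[C:7]1=[CH:4][C:9](=[O:6])[O:5][C@:2](C)(c2ccc([N+](=O)[O-])cc2)[O:3]1`. On the left, C7 carries a methyl group and the carbonyl oxygen O3, and it is joined through C4 to the ketene carbon C9, which ends in O6. On the right, the ketone carbon C2 bears a methyl group and a phenyl ring with a nitro group opposite its point of attachment, and its oxygen is O5. Across the arrow, O3-C2 forms and C9-O5 forms. C2-O5 drops to a single bond, C7-O3 drops to a single bond, C7-C4 rises to a double bond, and C4-C9 drops to a single bond. The product holds a six-membered ring with two oxygen atoms in it.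

The step drawn here, read from left to right, is a [4+2] cycloaddition of an alpha-oxoketene with a carbonyl compound to a 1,3-dioxin-4-one.

The forecaster reasoned that C9 should be strongly electrophilic and that O5 should be the nucleophilic end. It reasoned that in-plane ketene orbitals should keep the barrier below that of an all-carbon cycloaddition. It expected the nitro group to make C2 more electrophilic. It also expected a ketone to be a less reactive partner than an aldehyde. For the energy of the whole step, the forecaster reasoned that two new sigma bonds would replace two pi bonds. The forecaster judged that a thermally reversible product would limit the energy release.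

One convention serves for the numbers: barriers are counted from the separated molecules; unless something else is named they are given in electronic energy, in the gas phase, at ωB97M-V/def2-TZVP//B3LYP-D3(BJ)/def2-SVP. The calculation gives a 3.5 kcal/mol barrier in electronic energy above the separated molecules at ωB97M-V/def2-TZVP//B3LYP-D3(BJ)/def2-SVP in the gas phase. The blind forecast of 18.0 kcal/mol for the barrier in electronic energy above the separated molecules at ωB97M-V/def2-TZVP//B3LYP-D3(BJ)/def2-SVP in the gas phase was 14.5 kcal/mol too high.

Zero-point energy comes next, with a 4.8 kcal/mol barrier in electronic energy with zero-point energy above the separated molecules at ωB97M-V/def2-TZVP//B3LYP-D3(BJ)/def2-SVP in the gas phase. Enthalpy brings a 4.4 kcal/mol barrier in enthalpy above the separated molecules at ωB97M-V/def2-TZVP//B3LYP-D3(BJ)/def2-SVP in the gas phase. The harmonic free energy stands at a 17.8 kcal/mol barrier in free energy (harmonic, 1 atm) above the separated molecules at ωB97M-V/def2-TZVP//B3LYP-D3(BJ)/def2-SVP in the gas phase. Treating the low modes after Grimme gives an 18.9 kcal/mol barrier in free energy (low modes after Grimme, 1 atm) above the separated molecules at ωB97M-V/def2-TZVP//B3LYP-D3(BJ)/def2-SVP in the gas phase.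

A free energy for dissolved molecules takes as its standard state a solute at unit molar concentration, in place of a gas at unit pressure. In that state the harmonic treatment yields a 15.9 kcal/mol barrier in free energy (harmonic, 1 M) above the separated molecules at ωB97M-V/def2-TZVP//B3LYP-D3(BJ)/def2-SVP in the gas phase. The low-mode treatment yields a 17.0 kcal/mol barrier in free energy (low modes after Grimme, 1 M) above the separated molecules at ωB97M-V/def2-TZVP//B3LYP-D3(BJ)/def2-SVP in the gas phase.

Now the starting point. The two partners can meet in a complex, and the count from that minimum gives an 11.4 kcal/mol barrier in electronic energy above the complex of the two partners at ωB97M-V/def2-TZVP//B3LYP-D3(BJ)/def2-SVP in the gas phase. In free energy the same zero has a 13.0 kcal/mol barrier in free energy (harmonic, 1 M) above the complex of the two partners at ωB97M-V/def2-TZVP//B3LYP-D3(BJ)/def2-SVP in the gas phase. The distance between the two zeros has its own figure. Counted from the complex of the two partners the barrier in electronic energy at B3LYP-D3(BJ)/def2-SVP in the gas phase is 10.8 kcal/mol higher than counted from the separated molecules. The depth of the complex is no sharp number here: in a double-zeta basis close partners borrow each other's basis functions, and that lowers both the complex and the transition state by a few kcal/mol against the separated molecules.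

Where does the step lead? The path has a reaction energy in electronic energy between the minima at the two ends of the path at ωB97M-V/def2-TZVP//B3LYP-D3(BJ)/def2-SVP in the gas phase that comes to -21.3 kcal/mol. The same path also has a reaction energy in electronic energy between the minima at the two ends of the path at B3LYP-D3(BJ)/def2-SVP in the gas phase that comes to -18.9 kcal/mol. The two sides have a reaction energy in electronic energy between the separate, relaxed molecules of the two sides at ωB97M-V/def2-TZVP//B3LYP-D3(BJ)/def2-SVP in the gas phase that comes to -29.2 kcal/mol. The blind forecast of -17.0 kcal/mol for the reaction energy in electronic energy between the separate, relaxed molecules of the two sides at ωB97M-V/def2-TZVP//B3LYP-D3(BJ)/def2-SVP in the gas phase was 12.2 kcal/mol too high.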